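`CC[CH:9]=[C:5]=O.FC(F)(F)c1cccc([CH:1]=[O:4])c1`

An ethyl group sits on C9 of the ketene `CC[CH:9]=[C:5]=O`, and C9 is doubly bonded to C5, the carbon that carries the ketene oxygen. In the aldehyde `FC(F)(F)c1cccc([CH:1]=[O:4])c1`, a phenyl ring sits on the carbonyl carbon C1, a trifluoromethyl group stands on that phenyl ring meta to C1, and O4 is the carbonyl oxygen. The product side is one molecule, `CC[C@H:9]1[C:5](=O)[O:4][C@@H:1]1c1cccc(C(F)(F)F)c1`, which holds a four-membered ring. The step drawn here, read from left to right, is a [2+2] cycloaddition of a ketene with a carbonyl compound to a beta-lactone. Two bonds are new on the product side: C9-C1, between the ketene carbon that bears the ethyl group and the aldehyde carbon, and C5-O4, between the central ketene carbon and the aldehyde oxygen. Each reactant gives up a double bond at its reacting atoms: C9-C5 drops to a single bond, and C1-O4 drops to a single bond. C5 has two double bonds in the ketene, and in the product the carbon-oxygen double bond at C5 is the carbonyl group of the lactone, with O4 as its ring oxygen. C9 and C1, each doubly bonded in the reactants, are stereocentres in the product, and the drawing specifies one configuration at each. Each reaction energy is the difference between the separate, relaxed molecules of the two sides: what the product side has, less what the reactant side has; throughout this class two molecules become one; the geometries, the harmonic frequencies and the energies all come from one level, B3LYP-D3(BJ)/def2-SVP in the gas phase. The correction of this step is +4.3 kcal/mol: its reaction energy is -30.6 kcal/mol in electronic energy and -26.3 kcal/mol with zero-point energy. Zero-point energy is what vibrations hold even at absolute zero; where two molecules join, part of their translation and rotation turns into new vibrations, which add to the product side's zero-point energy. Over all 22,029 computed steps in which two molecules become one, whatever their class, none larger than 28 non-hydrogen atoms, the median of the corrections is +4.5 kcal/mol and four in five fall between +3.4 kcal/mol and +5.6 kcal/mol; without a class to go by, the estimate is the electronic reaction energy plus 4.5 kcal/mol, give or take 1.1 kcal/mol. That margin comes from the classes counted, most of them cycloadditions, and holds less often outside them. In this one class 383 steps are counted: median correction +4.8 kcal/mol, four fifths of them between +4.2 kcal/mol and +5.2 kcal/mol; the step told here stands inside that range. On a further step of the class the estimate of the reaction energy with zero-point energy is its electronic reaction energy plus 4.8 kcal/mol, give or take 0.6 kcal/mol, as far as that range reaches from the median; such a margin covers the correction alone and says nothing of how accurate either reaction energy is. For this step the count of molecules alone leads to -26.1 kcal/mol, the calculation to -26.3 kcal/mol: a gap of 0.2 kcal/mol, inside the count's margin of 1.1 kcal/mol. The class's rule on this step: -30.6 kcal/mol plus 4.8 kcal/mol gives -25.8 kcal/mol, 0.5 kcal/mol from the computed -26.3 kcal/mol, inside the class's margin of 0.6 kcal/mol; of the two the rule by the count of molecules lands nearer.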